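`CC(C)Oc1ccc(-[n:8]2[n:6][n:3][c:9](C)[n:7]2)cc1`

Which bonds change between which atoms in this step, and what barrier does the calculation give for it? An isopropoxy-substituted phenyl group sits on N8 of the tetrazole, a methyl group sits on C9, and N7, N6 and N3 carry no substituent. The reaction as drawn is `CC(C)Oc1ccc(-[n:8]2[n:6][n:3][c:9](C)[n:7]2)cc1>>CC(C)Oc1ccc([N-:8][N+:7]#[C:9]C)cc1.[N:3]#[N:6]`. The step drawn here, read from left to right, is a loss of dinitrogen from a 2,5-disubstituted tetrazole to a nitrile imine.

The reactant is one neutral molecule with no formal charges as drawn. Its tetrazole is a five-membered ring of four nitrogens and one carbon, running N8, N6, N3, C9, N7 and back to N8. The phenyl group on N8 is a six-membered ring that bears the isopropoxy group para to N8. The isopropoxy group, the phenyl group and the methyl group all stand outside the bonds that change, and no hydrogen moves.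

Two ring bonds break: C9-N3 and N8-N6. N3 and N6 stay bonded to each other and leave the ring as one unit, so one molecule gives two. The tetrazole ring is gone in the products. N3 and N6 make up dinitrogen, `[N:3]#[N:6]`, where N6-N3 is drawn as a triple bond. The other product, `C[C:9]#[N+:7][N-:8]c1ccc(OC(C)C)cc1`, is an open chain in which C9-N7 is drawn as a triple bond. In that chain N7 bears a formal positive charge and N8 a formal negative charge, with the phenyl group on N8 and the methyl group on C9.

Electronic energies in the gas phase, barriers from the minimum at the reactant end of the path; both levels on geometries from B3LYP-D3(BJ)/def2-SVP. This step's barrier reads 40.1 kcal/mol at B3LYP-D3(BJ)/def2-SVP and 36.8 kcal/mol at B3LYP-D3(BJ)/def2-TZVP, a move by -3.3 kcal/mol. The class's own record, 40 steps computed alike: a median move of -3.4 kcal/mol, eight of ten from -3.6 kcal/mol to -3.3 kcal/mol: this step lies at the upper edge of that span. Add the class's median to a barrier at B3LYP-D3(BJ)/def2-SVP: in eight of ten or more of these steps the sum lay within 0.2 kcal/mol of the barrier at B3LYP-D3(BJ)/def2-TZVP; on a next step of the class allow for as much. This step's own sum, 36.7 kcal/mol, misses its barrier at B3LYP-D3(BJ)/def2-TZVP by 0.1 kcal/mol: within the allowance.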